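Question: for the step `O=[CH:3][C@:1]1([CH3:5])CO1>>C1O[C:1]1=[CH2:5].O=[CH2:3]`, what did a forecaster who saw only the structures say about the barrier, the changing bonds and the look of the transition state, and what does the calculation give?

The forecaster could see the drawn structures and the list of bonds that change. It could see no length, no bond order, no charge and no energy.

The structures themselves read as follows. The reactant `[CH3:5][C@@:1]1([CH:3]=O)CO1` is an epoxide whose quaternary ring carbon C1 carries a methyl group, with carbon C5, and an aldehyde group, with carbon C3. The products are `[CH2:5]=[C:1]1CO1` and `[CH2:3]=O`. Between the two drawings C1-C3 breaks, C5-H5 breaks and C3-H5 forms, while C5-C1 rises to a double bond. The four atoms C5, C1, C3 and H5 make up the ring of the transition state.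

Now the reasoning. The forecaster reasoned that a hydrogen handed over within a ring of only four atoms should be geometrically awkward and electronically disfavoured. It thought the neighbouring groups would give no help. To the forecaster the aldehyde carbon was an indifferent taker of hydrogen, since the carbonyl oxygen would have no part in the step. The forecaster judged that the methyl carbon would give up its hydrogen reluctantly, since nothing would stabilise the partly broken bond. From these points a very high barrier was expected. The forecaster argued that the product side should cost energy, since a sigma bond between two carbons would be traded for a pi bond outside a three-membered ring. The forecaster concluded that a costly product side and a four-centre saddle point should give a late transition state. At that transition state C1-C3 was expected to be largely broken and much stretched. C3-H5 was expected to be well developed there, somewhat longer than an ordinary bond of carbon to hydrogen.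

The saddle point and the energies at B97-D3/def2-mSVP are those of the data set of Grambow, Pattanaik and Green: electronic energies in the gas phase, each side as the set optimised it, the molecules of a side together as one complex. The set checked that the motion of the imaginary mode fits the bonds that change and reports no path followed down from the saddle point. Bond orders (Wiberg, IAO basis) and IAO charges are ours, at B3LYP-D3(BJ)/def2-SVP on the set's geometries, as is any energy named at that level.

The geometry comes next. The calculation gives a C1-C3 distance of 1.50 Å in the reactant and a C5-H5 distance of 1.10 Å. At the saddle point the calculation finds 1.24 Å for C3-H5 and 1.81 Å for C5-H5 and 1.67 Å for C1-C3 at the transition state. For the bond of the aldehyde carbon to the hydrogen it gives a C3-H5 distance of 1.11 Å in the products' complex. The mode that belongs to the saddle point has a single imaginary frequency of 1114i cm-1.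

The bond orders describe the same picture. The calculation gives C3-H5 with a bond order of 0.66 at the transition state, C5-H5 with a bond order of 0.20 and C1-C3 with a bond order of 0.70. The bond from the methyl carbon to the ring carbon appears as C5-C1 with a bond order of 1.16. On how much of its change each bond shows: C3-H5 has made 73% of its change in bond order, and C5-H5 has made 79% of its change in bond order. For the carbon-carbon bond, C1-C3 has made 29% of its change in bond order. On the two breaking bonds: C5-H5 is further along than C1-C3 at the transition state. Over all three, the three forming and breaking bonds have made 60% of their change in bond order on average at the transition state.

The charges on the aldehyde carbon are, by the calculation, 0.25 e on C3 in the reactant and 0.09 e on C3 at the transition state. For the methyl carbon the calculation gives -0.40 e on C5 in the reactant and -0.20 e on C5 at the transition state.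

Now the energies. The calculation gives a barrier of 85.2 kcal/mol above the reactant. For the step as written it gives a reaction energy that comes to 35.0 kcal/mol. For the back reaction it gives a 50.1 kcal/mol reverse barrier above the products' complex.

The verdicts, item by item. On the position of the transition state: the blind forecast that the transition state would be late holds: the transition state is late. On the new bond to hydrogen: the blind forecast of 1.45 Å for C3-H5 at the transition state came out 0.21 Å too long. On the breaking carbon-carbon bond: the forecast of 2.15 Å for C1-C3 came out 0.48 Å too long. On the height of the barrier: the blind forecast of 74.0 kcal/mol for the barrier came out 11.2 kcal/mol too low.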